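Which number do people mean when they quote "the barrier" for `[CH2:8]=[CH:1][CH2:9][B:2]1OCCO1` adding to `[O:6]=[CH:3]C(F)F`?

Start with what the drawings show. B2 sits in a five-membered ring between two oxygens and carries an allyl chain through C9. C1 is the middle carbon of that chain, and C8 is its alkene end. In the other molecule, C3 is the carbonyl carbon, double-bonded to O6, and it carries the difluoromethyl group. In this step C8-C3 and B2-O6 form, and C9-B2 breaks. C1-C9 rises to a double bond, while C8-C1 and O6-C3 each drop to a single bond. Six reacting atoms close a ring at the transition state, in a boat shape.

The forecaster reasoned that the difluoromethyl group would make C3 more electrophilic than the carbonyl carbon of an ordinary alkyl aldehyde. It expected this to lower the barrier. The boat form was expected to lie above a chair form, with eclipsing along the forming carbon-carbon bond. The forecaster reasoned that the new boron-oxygen bond would be the main gain, and that the difluoromethyl group would strengthen it, though this second premise is probably mistaken, as that group makes O6 a poorer donor to boron. The forecaster concluded that the step should run downhill.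

Now the height of the saddle point. Unless something else is named, an energy here is an electronic energy at ωB97M-V/def2-TZVP on geometries from B3LYP-D3(BJ)/def2-SVP in the gas phase, and a barrier is counted from the separated molecules. The calculation gives a barrier in electronic energy above the separated molecules at ωB97M-V/def2-TZVP//B3LYP-D3(BJ)/def2-SVP in the gas phase that comes to 10.6 kcal/mol. The blind forecast of 15.0 kcal/mol for the barrier in electronic energy above the separated molecules at ωB97M-V/def2-TZVP//B3LYP-D3(BJ)/def2-SVP in the gas phase lies 4.4 kcal/mol over the calculated value. The whole step comes with a reaction energy in electronic energy between the separate, relaxed molecules of the two sides at ωB97M-V/def2-TZVP//B3LYP-D3(BJ)/def2-SVP in the gas phase that comes to -48.9 kcal/mol. The blind forecast of -30.0 kcal/mol for the reaction energy in electronic energy between the separate, relaxed molecules of the two sides at ωB97M-V/def2-TZVP//B3LYP-D3(BJ)/def2-SVP in the gas phase lies 18.9 kcal/mol over the calculated value.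

Let us go through the kinds of energy, one at a time. With the zero-point term included, the same saddle point has a barrier in electronic energy with zero-point energy above the separated molecules at ωB97M-V/def2-TZVP//B3LYP-D3(BJ)/def2-SVP in the gas phase that comes to 12.4 kcal/mol. Enthalpy yields a barrier in enthalpy above the separated molecules at ωB97M-V/def2-TZVP//B3LYP-D3(BJ)/def2-SVP in the gas phase that comes to 11.1 kcal/mol. Free energy with every mode harmonic brings a barrier in free energy (harmonic, 1 atm) above the separated molecules at ωB97M-V/def2-TZVP//B3LYP-D3(BJ)/def2-SVP in the gas phase that comes to 28.4 kcal/mol. With the low modes treated after Grimme, the figure is a barrier in free energy (low modes after Grimme, 1 atm) above the separated molecules at ωB97M-V/def2-TZVP//B3LYP-D3(BJ)/def2-SVP in the gas phase that comes to 27.6 kcal/mol.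

A standard state for dissolved molecules is the fixed concentration, counted in moles per litre, at which each molecule's free energy is quoted, and the gas-phase convention fixes a pressure in its place. On that concentration scale, the harmonic treatment brings a barrier in free energy (harmonic, 1 M) above the separated molecules at ωB97M-V/def2-TZVP//B3LYP-D3(BJ)/def2-SVP in the gas phase that comes to 26.5 kcal/mol. The low-mode treatment brings a barrier in free energy (low modes after Grimme, 1 M) above the separated molecules at ωB97M-V/def2-TZVP//B3LYP-D3(BJ)/def2-SVP in the gas phase that comes to 25.7 kcal/mol.

That leaves the method itself. Keeping the structures of the saddle point and of the minima on both sides as B3LYP-D3(BJ)/def2-SVP gave them, the barrier in electronic energy above the separated molecules in the gas phase is 3.6 kcal/mol at B3LYP-D3(BJ)/def2-SVP, 4.4 kcal/mol at B3LYP-D3(BJ)/6-31G(d), 8.8 kcal/mol at M06-2X/def2-TZVP and 10.6 kcal/mol at ωB97M-V/def2-TZVP. Taking the geometry's own level as the reference, in electronic energy in the gas phase, the change from B3LYP-D3(BJ)/def2-SVP to B3LYP-D3(BJ)/6-31G(d)//B3LYP-D3(BJ)/def2-SVP moves the barrier, counted from the separated molecules, by 0.8 kcal/mol, which counts as about the same. In electronic energy in the gas phase, the change from B3LYP-D3(BJ)/def2-SVP to M06-2X/def2-TZVP//B3LYP-D3(BJ)/def2-SVP raises the barrier, counted from the separated molecules, by 5.2 kcal/mol.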